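The sulfide `C[S:5]C1CC1` carries a methyl group and a three-membered cyclopropyl ring on its sulfur, S5. In the peracid `N#Cc1ccc([C:7](=[O:8])[O:6][OH:4])cc1`, C7 bears the carbonyl oxygen O8 and the peroxide oxygen O6, and O6 is joined to O4, which carries H4. C7 also stands on a benzene ring with a cyano group in the para position. The whole step is drawn as `C[S:5]C1CC1.N#Cc1ccc([C:7](=[O:8])[O:6][OH:4])cc1>>C[S@:5](C1CC1)=[O:4].N#Cc1ccc([C:7]([OH:8])=[O:6])cc1`. The step drawn here, read from left to right, is an oxidation of a sulfide or thiophene at sulfur by a peracid. In the drawing, S5-O4 and H4-O8 form, while O4-H4 and O4-O6 break. C7-O8 drops to a single bond, and O6-C7 rises to a double bond.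

The forecaster reasoned that the two carbon groups would leave S5 a good donor. The forecaster reasoned that the cyano group would make O4 more electrophilic. The forecaster expected the weak peroxide bond and a cyclic relay of H4 to O8 to ease the climb. The forecaster judged that a strong sulfur-oxygen bond in place of a weak oxygen-oxygen bond would make the reaction strongly downhill.

The energies need one convention: energies are given in electronic energy at ωB97M-V/def2-TZVP//B3LYP-D3(BJ)/def2-SVP in the gas phase, unless something else is named, and a barrier is counted from the separated molecules. The calculation finds a barrier in electronic energy above the separated molecules at ωB97M-V/def2-TZVP//B3LYP-D3(BJ)/def2-SVP in the gas phase that comes to 10.7 kcal/mol. The blind forecast of 12.0 kcal/mol for the barrier in electronic energy above the separated molecules at ωB97M-V/def2-TZVP//B3LYP-D3(BJ)/def2-SVP in the gas phase was 1.3 kcal/mol too high, which counts as a hit.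

The same saddle point carries several numbers, according to the kind of energy and the starting point of the count. The zero-point term comes next, with a barrier in electronic energy with zero-point energy above the separated molecules at ωB97M-V/def2-TZVP//B3LYP-D3(BJ)/def2-SVP in the gas phase that comes to 10.7 kcal/mol. Enthalpy brings a barrier in enthalpy above the separated molecules at ωB97M-V/def2-TZVP//B3LYP-D3(BJ)/def2-SVP in the gas phase that comes to 10.8 kcal/mol. The free energy enters with a barrier in free energy (harmonic, 1 atm) above the separated molecules at ωB97M-V/def2-TZVP//B3LYP-D3(BJ)/def2-SVP in the gas phase that comes to 22.4 kcal/mol. Going from electronic energy to free energy (harmonic, 1 atm) at B3LYP-D3(BJ)/def2-SVP in the gas phase raises the barrier, counted from the separated molecules, by 11.7 kcal/mol. The treatment of low modes brings a barrier in free energy (low modes after Grimme, 1 atm) above the separated molecules at ωB97M-V/def2-TZVP//B3LYP-D3(BJ)/def2-SVP in the gas phase that comes to 23.9 kcal/mol.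

The standard state of a free energy names the reference condition at which each species is taken, and for dissolved species that condition is a fixed concentration rather than a fixed pressure. The change of standard state gives a barrier in free energy (harmonic, 1 M) above the separated molecules at ωB97M-V/def2-TZVP//B3LYP-D3(BJ)/def2-SVP in the gas phase that comes to 20.5 kcal/mol. Combined with the low-mode treatment, it gives a barrier in free energy (low modes after Grimme, 1 M) above the separated molecules at ωB97M-V/def2-TZVP//B3LYP-D3(BJ)/def2-SVP in the gas phase that comes to 22.0 kcal/mol.

The count can also begin at the complex that the two molecules form. From there the calculation has a barrier in electronic energy above the complex of the two partners at ωB97M-V/def2-TZVP//B3LYP-D3(BJ)/def2-SVP in the gas phase that comes to 16.8 kcal/mol. Counted from the complex of the two partners the barrier in electronic energy at B3LYP-D3(BJ)/def2-SVP in the gas phase is 10.5 kcal/mol higher than counted from the separated molecules. The depth of the complex is no sharp number here: in a double-zeta basis close partners borrow each other's basis functions, and that lowers both the complex and the transition state by a few kcal/mol against the separated molecules. The same zero carries a barrier in free energy (harmonic, 1 atm) above the complex of the two partners at ωB97M-V/def2-TZVP//B3LYP-D3(BJ)/def2-SVP in the gas phase that comes to 17.4 kcal/mol.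

What remains is where the step leads. The step shows a reaction energy in electronic energy between the minima at the two ends of the path at ωB97M-V/def2-TZVP//B3LYP-D3(BJ)/def2-SVP in the gas phase that comes to -55.8 kcal/mol. It also shows a reaction energy in electronic energy between the minima at the two ends of the path at B3LYP-D3(BJ)/def2-SVP in the gas phase that comes to -45.6 kcal/mol. The products show a reaction energy in electronic energy between the separate, relaxed molecules of the two sides at ωB97M-V/def2-TZVP//B3LYP-D3(BJ)/def2-SVP in the gas phase that comes to -46.7 kcal/mol. The blind forecast of -55.0 kcal/mol for the reaction energy in electronic energy between the separate, relaxed molecules of the two sides at ωB97M-V/def2-TZVP//B3LYP-D3(BJ)/def2-SVP in the gas phase was 8.3 kcal/mol too low.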